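Which groups sit on the reacting atoms of `C[C@@H:5]1[CH:7]=[C:9](C(F)(F)F)[CH2:3][C:1](=O)[O:2]1`, and what can be trusted from the drawing alone? The ring has six atoms: C1, O2, C5, C7, C9 and C3. C5 carries a methyl group and a hydrogen, and it is joined to the ring oxygen O2 and to C7. C7 is a ring carbon with one hydrogen, doubly bonded to C9. C9 carries the trifluoromethyl group and is joined to the methylene carbon C3. C3 links C9 to C1, and C1 carries a carbonyl oxygen and is joined to O2, which closes the ring as an ester group.

What does the drawing say must happen? The reaction as drawn is `C[C@@H:5]1[CH:7]=[C:9](C(F)(F)F)[CH2:3][C:1](=O)[O:2]1>>C/[CH:5]=[CH:7]\[C:9](C(F)(F)F)=[CH2:3].O=[C:1]=[O:2]`. As drawn, from left to right, this step is a retro-hetero-Diels-Alder loss of carbon dioxide from a 3,6-dihydro-2-pyranone to a diene. Reading the two sides against each other, C3-C1 breaks and C5-O2 breaks. O2-C1 rises to a double bond, so C1 leaves with both of its oxygens. C3-C9 rises to a double bond, C7-C5 rises to a double bond, and C9-C7 drops to a single bond. The trifluoromethyl group stays on C9, and the methyl group stays on C5. That much is bookkeeping. It says which bonds change and nothing on when or at what price.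

What may a reader expect with no number in hand? Here the forecaster reasoned from the structures alone. The forecaster reasoned that the electron flow would be cyclic and that one transition state would carry the whole change, with no intermediate. It expected C5-O2 to lengthen first. It thought that C5 should spread developing positive character over the adjacent double bond and the methyl group, and it thought that the lone pairs of the leaving oxygen should assist. The forecaster reasoned that C3-C1 would have no comparable polar help and that it would follow along the same smooth path. It expected the reaction to be roughly thermoneutral to mildly endothermic, and it expected the transition state to sit near the middle of the path for that reason. The forecaster thought that the main cost would be the breaking of two sigma bonds with only partial compensation from the forming pi bonds.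

Testing any of this takes energies and bond orders, so their terms have to be fixed. Barriers are counted from the minimum at the reactant end of the path; unless something else is named they are given in electronic energy, in the gas phase, at B3LYP-D3(BJ)/def2-SVP. By bond order is meant the Wiberg bond order in the IAO basis, by charge the IAO charge.

The place to start looking is the pair of breaking bonds: how long are they, and how much bond order does each keep? At 4% of the stretch of the path in which the bonds change the electronic energy at B3LYP-D3(BJ)/def2-SVP in the gas phase is 14.6 kcal/mol above the minimum at the reactant end of the path, with C3-C1 at 1.53 Å (bond order 0.93), C5-O2 at 1.64 Å (0.82).

The next thing to locate is the top of the path, since a claim about its position means little until that position is known. Where on the stretch does it lie? The transition state lies at 57% of the stretch of the path in which the bonds change. On position, the blind forecast that the transition state would be central holds: judged by how far the bond changes have come, the transition state is central. And which of the two breaking bonds has moved on by that point? At the transition state, C5-O2 is further along than C3-C1.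

A single geometry is thin evidence for a sequence, so the whole stretch has to be asked instead. At what point does each bond get through the midpoint of its change? C5-O2 reaches half of its change at 43% of the stretch of the path in which the bonds change, and C3-C1 reaches half of its change at 62% of that stretch. Turning to the sequence: the blind forecast that C5-O2 would change before C3-C1 along the path holds: along the path C5-O2 changes before C3-C1.

What does it cost to reach the top? The calculation finds a barrier in electronic energy above the minimum at the reactant end of the path at B3LYP-D3(BJ)/def2-SVP in the gas phase that comes to 45.9 kcal/mol. Beside that figure stands a barrier in electronic energy above the minimum at the reactant end of the path at ωB97M-V/def2-TZVP//B3LYP-D3(BJ)/def2-SVP in the gas phase that comes to 52.7 kcal/mol. The blind forecast of 37.0 kcal/mol for the barrier in electronic energy above the minimum at the reactant end of the path at B3LYP-D3(BJ)/def2-SVP in the gas phase was 8.9 kcal/mol too low.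

How many stages does the path have? The blind forecast that the path would run in one stage holds: the path has a single stage.

Past the saddle point, the same two bonds deserve a second look: what remains of them? At 76% of the stretch of the path in which the bonds change the electronic energy at B3LYP-D3(BJ)/def2-SVP in the gas phase is 39.0 kcal/mol above the minimum at the reactant end of the path, with C3-C1 at 2.05 Å (bond order 0.27), C5-O2 at 2.36 Å (0.07). At 76% of that stretch the path is not yet at its end: the energy there lies 37.4 kcal/mol above the minimum at the product end of the path. The whole step comes to a reaction energy of 1.6 kcal/mol in electronic energy between the minima at the two ends of the path at B3LYP-D3(BJ)/def2-SVP in the gas phase.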